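The ring of atoms in which the bonds change at the saddle point has five members, and the reaction as drawn shows where each one comes from: `[N-:7]=[N+:5]=[O:3].C[C:6]#[C:4]c1ccccc1F>>C[c:6]1[o:3][n:5][n:7][c:4]1-c1ccccc1F`. As drawn, from left to right, this step is a 1,3-dipolar cycloaddition of nitrous oxide to an alkyne. Nitrous oxide is a chain of three atoms: N7 at one end with the formal negative charge, N5 in the middle with the formal positive charge, and O3 at the other end. The alkyne has two different ends. C6 bears a methyl group. C4 bears a phenyl ring, and that ring carries a fluorine on the carbon next to the one joined to C4. Two bonds form, one at each end of the chain: O3-C6 and N7-C4. The triple bond C6-C4 and the double bonds O3-N5 and N5-N7 all become bonds of the new ring. That ring, in the product `C[c:6]1[o:3][n:5][n:7][c:4]1-c1ccccc1F`, holds one oxygen and two neighbouring nitrogens beside two carbons. C6 now bears O3 and the methyl group; C4 bears N7 and the fluorinated phenyl ring. One level throughout, B3LYP-D3(BJ)/def2-SVP, geometries and harmonic frequencies included; 298.15 K, ideal gases at 1 atm each; in this class two molecules meet at the saddle point; each barrier is taken from the separated molecules. Three terms lead from the electronic barrier to the free energy of activation: zero-point energy, thermal enthalpy, and minus the temperature times the entropy, each as a change. This step has an electronic barrier of 25.7 kcal/mol; in free energy it stands at 37.4 kcal/mol: a correction of +11.7 kcal/mol. By itself the entropy term is +11.8 kcal/mol: two molecules that moved freely are one unit at the saddle point, and that motion is now vibration. 119 steps counted for the class: a median correction of +11.0 kcal/mol, four in five between +10.5 kcal/mol and +12.3 kcal/mol; this step's correction lies inside that range. An estimate for a further step of the class: its electronic barrier and 11.0 kcal/mol on top, give or take 1.3 kcal/mol; at least four counted steps in five bear that out. This step's own sum, 36.7 kcal/mol, misses the computed 37.4 kcal/mol by 0.7 kcal/mol: inside the margin.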